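`C[Si](C)(C)/[CH:9]=[CH:3]\[O:4][CH2:1]/[CH:8]=[CH:7]/C>>C[Si](C)(C)[C@H:9]([C@@H:7](C)[CH:8]=[CH2:1])[CH:3]=[O:4]`

`CO/[CH:9]=[CH:3]\[O:4][CH2:1]/[CH:8]=[CH:7]/C>>CO[C@H:9]([C@@H:7](C)[CH:8]=[CH2:1])[CH:3]=[O:4]`

The two reactions shown share their class: either one, taken from left to right as drawn, is a Claisen-type [3,3]-sigmatropic rearrangement of an allyl vinyl or allyl aryl ether, sulfide or amine.

The trimethylsilyl member and the methoxy member share one chain of six atoms, in the sequence C9, C3, O4, C1, C8, C7, and a methyl group on C7. On the left-hand side each is an open-chain ether: O4 links a vinyl unit, with its double bond between C9 and C3, to an allyl unit, with C1 on the oxygen and a double bond between C8 and C7. On the right-hand side each is an open-chain aldehyde that ends in a vinyl group: O4 is the carbonyl oxygen on C3, and C1 is the methylene end of the double bond to C8. C9-C7 forms, a carbon-carbon bond that the left-hand side lacks, and O4-C1 breaks. C3-O4 rises to a double bond and C1-C8 rises to a double bond, while C9-C3 drops to a single bond and C8-C7 drops to a single bond. The one group changed is the group on C9: the trimethylsilyl member binds it through silicon, the methoxy member through oxygen. It sits on C9, an atom whose bonds change, on both sides; on the right-hand side C9 holds it beside C3, C7 and one hydrogen.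

Only the medium changes; the reaction energies stay electronic and at B3LYP-D3(BJ)/def2-SVP; lower means further towards the negative; at 1.0 kcal/mol or less apart, two reaction energies are too close to call; the structures of reactants and products were optimised once, in the gas phase, and both media use them; right-hand side less left-hand side, taken between the reactant and the product, each at its lowest located minimum: that is either member's reaction energy.

The trimethylsilyl member's reaction energy in the gas phase amounts to -12.6 kcal/mol, the methoxy member's to -15.4 kcal/mol: the methoxy member is lower in reaction energy by 2.8 kcal/mol.

The trimethylsilyl member has a reaction energy of -14.3 kcal/mol in a conductor-like polarizable continuum model of acetonitrile, the methoxy member one of -16.6 kcal/mol: a difference of 2.3 kcal/mol, and the methoxy member lies lower.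

On paper, the methoxy member's reaction forwards and the trimethylsilyl member's backwards add up to an exchange, whose energy is the methoxy member's reaction energy less the trimethylsilyl member's.

From the gas phase to the conductor-like model of acetonitrile, -1.7 kcal/mol is the shift of the trimethylsilyl member's reaction energy and -1.2 kcal/mol that of the methoxy member's; that takes the difference from -2.8 kcal/mol to -2.3 kcal/mol: a change of 0.5 kcal/mol.

The count for this class covers 1,477 pairs built from 1,515 reactions: a reaction energy shifts by 1.1 kcal/mol in the median, a difference by 0.5 kcal/mol (sizes only); eight in ten differences change by 1.1 kcal/mol at most; a lower member can be named in the gas phase in 1,083 pairs: in the conductor-like model of acetonitrile the same member is lower in 952, the other in none, and the call is too close in 131; that count includes this pair.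

On a further pair from this class, take the difference as it stands in the gas phase and use that value in the conductor-like model of acetonitrile: eight pairs out of ten stay within 1.1 kcal/mol; the lower member stays the lower in 952 of 1,083 pairs that can be ranked; for a single reaction energy the median shift is 1.1 kcal/mol, two times the difference's 0.5 kcal/mol or more; what is measured is the change of medium, not the error of the continuum model.

Carried over unchanged, this pair's difference would be off by 0.5 kcal/mol, within the 1.1 kcal/mol allowed; and the methoxy member keeps the lower reaction energy from the gas phase to the conductor-like model of acetonitrile.

How often such an estimate holds was counted on some computed cases of the class; for further cases it may hold less often.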